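At the reactant end of the path stands the left side of `C[BH-:4](C)[O+:3]=[CH:5]Cc1cccc(Cl)c1>>C[B:4](C)[O:3][CH2:5]Cc1cccc(Cl)c1`. B4 is bonded to two methyl groups and to H4, and it bears a formal negative charge. O3 bears a formal positive charge; it is bonded to B4 by a single bond and to C5 by a double bond. C5 carries one unnamed hydrogen and a methylene group, and that methylene group leads on to a benzene ring with a chlorine atom in the meta position. H4 is bonded to B4 alone, and the left side of the drawing shows no bond between H4 and C5.

As drawn, from left to right, this step is a hydride shift from boron to carbon in the Lewis adduct of a borane and a carbonyl compound.

The right side of the drawing names what must change. H4-C5 forms and B4-H4 breaks, so H4 has gone over from boron to carbon. C5-O3 drops to a single bond. The two formal charges are gone from the right side, where B4 has three neighbours: the two methyl groups and O3. C5 there carries two hydrogens, the former H4 among them, and the methylene group. The ring and the methyl groups keep their bonds as drawn.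

Energies now enter the account. Unless something else is named, an energy here is an electronic energy at B3LYP-D3(BJ)/def2-SVP in the gas phase, and a barrier is counted from the minimum at the reactant end of the path. How high is the barrier on the way from the left side to the right side? The calculation finds a barrier in electronic energy above the minimum at the reactant end of the path at B3LYP-D3(BJ)/def2-SVP in the gas phase that comes to 10.7 kcal/mol. Beside it stands a barrier in electronic energy above the minimum at the reactant end of the path at ωB97M-V/def2-TZVP//B3LYP-D3(BJ)/def2-SVP in the gas phase that comes to 9.9 kcal/mol.

Where on the path does the transition state lie? The transition state comes at 18% of the stretch of the path in which the bonds change.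

Bonds are now counted as well. The bond orders are of Wiberg's kind, in the IAO basis and the charges are IAO charges. How far have H4-C5 and B4-H4 changed at the transition state, taken as a pair? The two forming and breaking bonds have made 13% of their change in bond order at the transition state, on average: by that measure (under 40% early, over 60% late) it is early; where it lies on the way, in per cent of the stretch, is another measure. Along the path the bonds change in one stage.

Attention turns to H4, held between B4 and C5. Where does H4 stand between these two atoms on the other side of the transition state? At 50% of the stretch of the path in which the bonds change the electronic energy at B3LYP-D3(BJ)/def2-SVP in the gas phase is 0.7 kcal/mol above the minimum at the reactant end of the path, with H4-C5 at 1.40 Å (bond order 0.45), B4-H4 at 1.38 Å (0.42).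

What is left of B4-H4 towards the close of the stretch, and how has H4-C5 come on? At 96% of that stretch the energy is -24.5 kcal/mol, with H4-C5 at 1.12 Å (bond order 0.87), B4-H4 at 1.95 Å (0.05).

At 96% of that stretch the path is not yet at its end: the energy there lies 24.5 kcal/mol above the minimum at the product end of the path. The step as a whole has a reaction energy of -49.0 kcal/mol in electronic energy between the minima at the two ends of the path at B3LYP-D3(BJ)/def2-SVP in the gas phase.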